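`C[Si](C)(C)[C@H:5]1[CH:3]=[C:6](C(F)(F)F)[O:7]1>>C[Si](C)(C)/[CH:5]=[CH:3]/[C:6](C(F)(F)F)=[O:7]` and `FC(F)(F)[C:6]1=[CH:3][C@@H:5](C2CC2)[O:7]1>>FC(F)(F)[C:6](/[CH:3]=[CH:5]/C1CC1)=[O:7]`.

The pair shown is made of two reactions of a single class: each time, from left to right as drawn, a four-electron ring opening of a 2H-oxete.

The two structures differ at one position: the trimethylsilyl member has a trimethylsilyl group on C5 where the cyclopropyl member has a cyclopropyl group. On the left-hand side of each reaction stands a four-membered ring of one oxygen and three carbons. In it, O7 is bonded to C5, C5 to C3, C3 to C6 and C6 to O7, with a double bond between C6 and C3; C5 holds one hydrogen and the varied group, and C6 holds the trifluoromethyl group. On the right-hand side stands an open chain in place of that ring: the varied group on C5, then C3, then C6, with O7 as a carbonyl oxygen on C6. The bond changes are the same for both members. O7-C5 breaks. O7-C6 rises to a double bond. C3-C5 rises to a double bond, drawn trans. C6-C3 drops to a single bond. The varied group stands directly on an atom whose bonds change: on the left-hand side on the ring carbon bonded to O7, on the right-hand side on one end of the C3-C5 double bond. The trimethylsilyl group is attached to C5 through silicon, the cyclopropyl group through a ring carbon.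

The four reaction energies are electronic energies, computed at B3LYP-D3(BJ)/def2-SVP; a difference of 1.0 kcal/mol or less is too close to call; above that, the lower reaction energy is the more negative or less positive one; a reaction energy is, for both members, the difference between the reactant and the product, each at its lowest located minimum, left-hand side subtracted from right-hand side; reactants and products keep their gas-phase structures, and the solvent model is applied to these in a single-point calculation.

In the gas phase the trimethylsilyl member shows a reaction energy of -27.7 kcal/mol, the cyclopropyl member one of -30.8 kcal/mol; the difference comes to 3.1 kcal/mol, and the lower value belongs to the cyclopropyl member.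

In a conductor-like polarizable continuum model of toluene, -28.0 kcal/mol is computed as the reaction energy of the trimethylsilyl member, -31.5 kcal/mol as that of the cyclopropyl member; the cyclopropyl member's reaction energy is the lower of the two, by 3.5 kcal/mol.

The cyclopropyl member's reaction energy less the trimethylsilyl member's equals the energy of an exchange on paper, in which the cyclopropyl member's reaction runs forwards and the trimethylsilyl member's backwards.

The step from the gas phase to the conductor-like model of toluene changes the reaction energy of the trimethylsilyl member by -0.3 kcal/mol and that of the cyclopropyl member by -0.7 kcal/mol; that takes the difference from -3.1 kcal/mol to -3.5 kcal/mol: a change of 0.4 kcal/mol.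

For this class the count runs over 367 pairs, which draw on 263 reactions: the median shift of a reaction energy is 0.5 kcal/mol in size, the median change of a difference 0.3 kcal/mol; eight in ten differences change by 0.6 kcal/mol or less; of 302 pairs with a lower member in the gas phase, that member is still the lower in the conductor-like model of toluene in 294, the other one in none, and the call is too close in 8; this pair is one of the pairs counted for the class.

In the case of one more pair from this class, take the difference in the conductor-like model of toluene to be its value in the gas phase: within 0.6 kcal/mol of that value eight times out of ten; of the 302 ranked pairs the ranking survives in 294; a difference changes by 0.3 kcal/mol in the median, a reaction energy on its own shifts by 0.5 kcal/mol: more, though not twice as much; what is measured is the change of medium, not the error of the continuum model.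

Carried over unchanged, this pair's difference would be off by 0.4 kcal/mol, within the 0.6 kcal/mol allowed; the ranking is the same both times: the cyclopropyl member lies lower in the gas phase and in the conductor-like model of toluene.

How often such an estimate holds was counted on some computed cases of the class; for further cases it may hold less often.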